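`C/[N+:4]([CH2-:3])=[CH:6]\[c:2]1ccc([N+](=O)[O-])cc1.C[C:8]#[CH:5]`

Trust only what the drawing can vouch for, and start there. C3 is a methylene end with the formal negative charge, bonded to N4. N4 carries a methyl group and the formal positive charge, and a double bond joins it to C6. C6 holds one hydrogen and the aromatic ring through C2, and that ring has a nitro group opposite C2. In the other partner, C5 is the terminal carbon of a triple bond and holds a hydrogen, while C8 bears a methyl group.

The reaction as drawn is `C/[N+:4]([CH2-:3])=[CH:6]\[c:2]1ccc([N+](=O)[O-])cc1.C[C:8]#[CH:5]>>C[N:4]1[CH2:3][CH:5]=[C:8](C)[C@H:6]1[c:2]1ccc([N+](=O)[O-])cc1`. As drawn, from left to right, this step is a 1,3-dipolar cycloaddition of an azomethine ylide to an alkyne.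

Two bonds form: C6-C8 and C3-C5. The labels settle the pairing: the terminal carbon C5 meets the methylene end C3, and C8, with its methyl group, meets C6, with its aromatic ring. C8-C5, a triple bond on the left, stands as a double bond on the right, and N4-C6 drops from a double bond to a single bond. The product holds a five-membered ring with one nitrogen in it. The nitro group and both methyl groups stay where they are drawn.

That much is connectivity. A drawing gives neither a height nor a distance, so every such number from here on belongs to the calculation, and its terms come next. Unless something else is named, barriers are counted from the complex of the two partners and given in electronic energy, in the gas phase, at B3LYP-D3(BJ)/def2-SVP. Bond orders are Wiberg bond orders in the IAO basis.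

Where does the transition state stand? The transition state comes at 27% of the stretch of the path in which the bonds change.

How far have the two forming bonds come there, as a pair? The two forming bonds have made 22% of their change in bond order at the transition state, on average: by that measure (under 40% early, over 60% late) it is early; where it lies on the way, in per cent of the stretch, is another measure.

And what does it cost to reach that saddle point? The answer from the calculation is a barrier of 6.5 kcal/mol above the complex of the two partners, in electronic energy at B3LYP-D3(BJ)/def2-SVP in the gas phase. A sceptic asks for a second method, and that one gives a barrier of 7.5 kcal/mol above the complex of the two partners, in electronic energy at ωB97M-V/def2-TZVP//B3LYP-D3(BJ)/def2-SVP in the gas phase. Along the path the bonds change in one stage.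

Now look at C6 and C8, and at C3 and C5. What separates each pair further along the path? 48% of the way along the stretch of the path in which the bonds change, the electronic energy at B3LYP-D3(BJ)/def2-SVP in the gas phase lies 0.8 kcal/mol below the complex of the two partners; C6-C8 measures 2.37 Å (bond order 0.39), C3-C5 measures 1.97 Å (0.64).

And what bond orders do C6-C8 and C3-C5 reach near the close of the stretch? 98% of the way along that stretch, the energy lies at -54.9 kcal/mol; C6-C8 measures 1.65 Å (bond order 0.91), C3-C5 measures 1.54 Å (0.99).

At 98% of that stretch the path is not yet at its end: the energy there lies 15.9 kcal/mol above the minimum at the product end of the path. For the step as a whole, the calculation gives a -70.8 kcal/mol reaction energy between the minima at the two ends of the path, in electronic energy at B3LYP-D3(BJ)/def2-SVP in the gas phase.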